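The question is which bonds the two molecules of `FC(F)(F)[C:2]#[N+:4][S-:1].CN(C)C(=O)[C:6]#[N:8]>>CN(C)C(=O)[c:6]1[s:1][n:4][c:2](C(F)(F)F)[n:8]1` make, which drawn bonds change, and how far apart the step's two reaction energies lie.

In `FC(F)(F)[C:2]#[N+:4][S-:1]`, the reacting atoms are C2, which carries a trifluoromethyl group, and the terminal atom S1, which carries the formal negative charge. N4 stands between them and carries the formal positive charge. In `CN(C)C(=O)[C:6]#[N:8]`, the reacting atoms are the two ends of the cyano group, C6 and N8, and C6 carries the dimethylamide group.

The step drawn here, read from left to right, is a 1,3-dipolar cycloaddition of a nitrile sulfide to a cyano group.

The product side holds one neutral molecule, the thiadiazole `CN(C)C(=O)[c:6]1[n:8][c:2](C(F)(F)F)[n:4][s:1]1`, in which the formal charges on N4 and S1 are gone. Two bonds form: C2-N8 joins the carbon of the nitrile sulfide to the nitrogen of the cyano group, and S1-C6 joins the sulfur to the cyano carbon. As drawn, neither molecule loses a connection between atoms outright, but C2-N4 and N8-C6, both triple on the reactant side, are no longer triple and stand as ring bonds in the product. The ring has five members: S1, N4, C2, N8 and C6.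

Both reaction energies are differences between the separate, relaxed molecules of the two sides, product side less reactant side; in this class two molecules become one; energies, geometries and harmonic frequencies alike come from B3LYP-D3(BJ)/def2-SVP, gas phase; 298.15 K, every species an ideal gas at 1 atm. This step's reaction energy: -63.2 kcal/mol in electronic energy, -45.8 kcal/mol in free energy; the correction is +17.4 kcal/mol. +14.8 kcal/mol is the entropy term by itself: two freely moving molecules have become one, which trades translation and rotation for vibration; the remaining +2.6 kcal/mol of the correction comes from zero-point energy and thermal enthalpy. Over 22,021 computed steps of every class in which two molecules become one (up to 28 non-hydrogen atoms), around a median of +18.1 kcal/mol, four in five of the corrections lie from +16.1 kcal/mol to +19.7 kcal/mol; so a step of no known class is estimated by its electronic reaction energy plus 18.1 kcal/mol, with 2.0 kcal/mol as the margin. That margin comes from the classes counted, most of them cycloadditions, and does not hold for every class: many steps that join two molecules add only about 15 kcal/mol. Within the class, over 61 counted steps, the correction has its median at +17.4 kcal/mol; +16.4 kcal/mol to +18.3 kcal/mol holds four of five; this step's own correction lies inside that range. The finer rule puts the reaction energy in free energy of a further step of the class at its electronic reaction energy plus 17.4 kcal/mol, margin 1.0 kcal/mol (how far that range reaches from its median); it is the correction's spread that the margin measures: how accurate the reaction energy is at this level is another matter. The coarser rule, worked on this step, gives -45.1 kcal/mol where the calculation has -45.8 kcal/mol: 0.7 kcal/mol apart, inside the coarser rule's margin of 2.0 kcal/mol. The class's rule on this step: -63.2 kcal/mol plus 17.4 kcal/mol gives -45.8 kcal/mol, which is the computed value to the tenth; of the two the class's rule lands nearer.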